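`[N-:9]=[N+:1]=[O:2].COC(=O)[C:3](CO)=[CH2:5]`

Two bonds have to be made here: O2-C5 forms and N9-C3 forms. Nothing is cut outright. The three-atom partner is `[N-:9]=[N+:1]=[O:2]`, with N9 at one end, O2 at the other end and N1 in the middle. The alkene partner is `COC(=O)[C:3](CO)=[CH2:5]`. Its C3 carries the methyl ester group and the hydroxymethyl group, while C5 is a plain methylene end. The oxygen end goes to the methylene carbon and the nitrogen end goes to the substituted carbon, so a ring closes, and the product is `COC(=O)[C@@:3]1(CO)[N:9]=[N:1][O:2][CH2:5]1`. As drawn, that ring has five members: C3, N9, N1, O2 and C5. Inside it C5-C3 drops to a single bond, and so does N1-O2. C3 ends up with four different neighbours, which makes it a stereocentre.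

For somebody who wants to use this cycloaddition, a few things are open. How high is the climb to the top? Where along the path does the top lie? How do the two new bonds stand at each place where we stop to look? Is there any resting place on the way?

Some conventions are needed for reading what comes next. On energies, the level is B3LYP-D3(BJ)/def2-SVP in the gas phase and the energies are given in electronic energy, unless something else is named; a barrier is counted from the complex of the two partners. On bonding, by bond order is meant the Wiberg bond order in the IAO basis, by charge the IAO charge.

Now walk from the reactant end toward the product end. The things to watch are the two gaps across which the partners must join, oxygen to methylene carbon and nitrogen to substituted carbon. On the way up, at 26% of the stretch of the path in which the bonds change the electronic energy at B3LYP-D3(BJ)/def2-SVP in the gas phase is 23.3 kcal/mol above the complex of the two partners, with O2-C5 at 2.19 Å (bond order 0.18), N9-C3 at 2.26 Å (0.17).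

Next comes the question of the top itself. In the calculation the transition state comes at 48% of the stretch of the path in which the bonds change, and judged by how far the bond changes have come, the transition state is central. The reacting atoms form a ring of five atoms there, with the ester carbonyl group s-trans to the reacting C5-C3 double bond. The computed climb comes out as a 27.6 kcal/mol barrier in electronic energy above the complex of the two partners at B3LYP-D3(BJ)/def2-SVP in the gas phase. A second look at the same geometry gives a 30.7 kcal/mol barrier in electronic energy above the complex of the two partners at ωB97M-V/def2-TZVP//B3LYP-D3(BJ)/def2-SVP in the gas phase.

How do the two new bonds stand relative to each other along the way? For the oxygen end, O2-C5 is half changed at 54% of the stretch of the path in which the bonds change. For the nitrogen end, N9-C3 is half changed at 54% of that stretch. As to a resting place, the path has a single stage.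

Beyond the top the same two contacts are again what to look at, now on the product side, where the ring is closing. There at 74% of the stretch of the path in which the bonds change the electronic energy at B3LYP-D3(BJ)/def2-SVP in the gas phase is 19.1 kcal/mol above the complex of the two partners, with O2-C5 at 1.72 Å (bond order 0.70), N9-C3 at 1.82 Å (0.70).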